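The two reactions are `C=[C:1]=[C:2](C)/[N:6]=[C:8](\C)N>>C=[C:1]1[C:2](C)=[N:6][C:8]1(C)N` and `C=[C:1]=[CH:2]/[N:6]=[C:8](\C)N>>C=[C:1]1[CH:2]=[N:6][C:8]1(C)N`. In each, an allene is joined through C2 to the nitrogen N6, and N6 is doubly bonded to C8, a carbon that carries a methyl group and an amino group. The central allene carbon C1 keeps its outer methylene group throughout. As drawn, C8-C1 forms, and a ring of four atoms results. C2-C1 drops to a single bond. C2-N6 rises to a double bond. C8-N6 drops to a single bond. The one change between the members sits on C2: a methyl group in `C=[C:1]=[C:2](C)/[N:6]=[C:8](\C)N`, a hydrogen in `C=[C:1]=[CH:2]/[N:6]=[C:8](\C)N`. C2 is a ring atom next to C1 and N6, and it is no end of the new bond.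

From the structures alone, the forecaster reasoned that a group on C2 could act only indirectly. It reasoned that a methyl group there would donate into the open chain and would stabilise the reactant, and that this donation would be worth less in the closed ring. The forecaster also pictured the methyl group and the outer methylene group being pushed into one plane on neighbouring ring atoms as the ring closes, and it thought that the transition state would already carry part of that penalty. The forecaster concluded that both effects would point the same way, and it expected the hydrogen member to react over the lower barrier by a small margin.

For the energies, barriers are counted from the minimum at the reactant end of the path; unless something else is named they are given in electronic energy, in the gas phase, at ωB97M-V/def2-TZVP//B3LYP-D3(BJ)/def2-SVP. On the order of the two members: the blind forecast that the hydrogen member would have the lower barrier does not hold: the barrier in electronic energy above the minimum at the reactant end of the path at ωB97M-V/def2-TZVP//B3LYP-D3(BJ)/def2-SVP in the gas phase for the hydrogen member, 32.9 kcal/mol, is higher than that for the methyl member, 30.5 kcal/mol. From one member to the other, the barrier in electronic energy above the minimum at the reactant end of the path at ωB97M-V/def2-TZVP//B3LYP-D3(BJ)/def2-SVP in the gas phase of the methyl member lies 2.4 kcal/mol below that of the hydrogen member. The blind forecast of 1.5 kcal/mol for the gap by which the hydrogen member would lie below the other, both barriers taken in electronic energy above the minimum at the reactant end of the path at ωB97M-V/def2-TZVP//B3LYP-D3(BJ)/def2-SVP in the gas phase, came out 3.9 kcal/mol too large.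

The next thing to ask about is the transition state of each member, where the reacting atoms form a ring of four atoms. Here charges are IAO charges and bond orders are Wiberg bond orders in the IAO basis, at B3LYP-D3(BJ)/def2-SVP. For the new bond and its two ends, the two members are about the same in the share of its change in bond order that C8-C1 has made, the charge on C1 and the charge on C8, all at the transition state.

Where does each step end? In the calculation, the reaction energy in electronic energy between the minima at the two ends of the path at ωB97M-V/def2-TZVP//B3LYP-D3(BJ)/def2-SVP in the gas phase for the hydrogen member, 3.8 kcal/mol, is higher than that for the methyl member, -0.2 kcal/mol.

The barriers can also be taken at the level of the geometries. The methyl member has a 30.4 kcal/mol barrier in electronic energy above the minimum at the reactant end of the path at B3LYP-D3(BJ)/def2-SVP in the gas phase for the methyl member. The hydrogen member has a 32.9 kcal/mol barrier in electronic energy above the minimum at the reactant end of the path at B3LYP-D3(BJ)/def2-SVP in the gas phase for the hydrogen member.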